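`C/[C:2](C1OCCO1)=[S+:8]\[O-:1].[CH:9]#[CH:5]`

The ring in which the bonds change has five atoms at the saddle point, C2, S8, O1, C5 and C9, and the step that closes it is drawn as `C/[C:2](C1OCCO1)=[S+:8]\[O-:1].[CH:9]#[CH:5]>>C[C@:2]1(C2OCCO2)[S:8][O:1][CH:5]=[CH:9]1`. The step drawn here, read from left to right, is a 1,3-dipolar cycloaddition of a sulfine (a thiocarbonyl oxide) to an alkyne. On the left, C2 carries a methyl group and a dioxolane ring and is drawn double to S8, which bears a formal positive charge, while O1 on sulfur bears a formal negative charge. The alkyne has C9 and C5 joined by a triple bond. Two bonds form, C2-C9 and O1-C5. In the product, C2-S8 is a single bond, C9-C5 is a double bond, and S8 and O1 stand in a five-membered ring with C2, C5 and C9.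

Two questions stand open. How high is the saddle point, and how far does that height differ from one level to another? What is the reaction energy at each of those levels?

The saddle point and the minima on both sides were optimised at B3LYP-D3(BJ)/def2-SVP, and each other level named below is a single point on those geometries. What follows is electronic energy at B3LYP-D3(BJ)/def2-SVP in the gas phase wherever nothing else is named, with each barrier counted from the separated molecules. The calculation gives a 14.7 kcal/mol barrier in electronic energy above the separated molecules at B3LYP-D3(BJ)/def2-SVP in the gas phase. The step as drawn comes with a -65.0 kcal/mol reaction energy in electronic energy between the separate, relaxed molecules of the two sides at B3LYP-D3(BJ)/def2-SVP in the gas phase.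

Single points on those structures give a 17.4 kcal/mol barrier in electronic energy above the separated molecules at M06-2X/6-31G(d)//B3LYP-D3(BJ)/def2-SVP in the gas phase. For the step as drawn, the same single points give a -69.3 kcal/mol reaction energy in electronic energy between the separate, relaxed molecules of the two sides at M06-2X/6-31G(d)//B3LYP-D3(BJ)/def2-SVP in the gas phase. In electronic energy in the gas phase, the change from B3LYP-D3(BJ)/def2-SVP to M06-2X/6-31G(d)//B3LYP-D3(BJ)/def2-SVP raises the barrier, counted from the separated molecules, by 2.6 kcal/mol.

Another set of single points on the same structures gives a 22.6 kcal/mol barrier in electronic energy above the separated molecules at ωB97X-D/6-311+G(d,p)//B3LYP-D3(BJ)/def2-SVP in the gas phase. For the step as drawn, they give a -60.1 kcal/mol reaction energy in electronic energy between the separate, relaxed molecules of the two sides at ωB97X-D/6-311+G(d,p)//B3LYP-D3(BJ)/def2-SVP in the gas phase. In electronic energy in the gas phase, the change from B3LYP-D3(BJ)/def2-SVP to ωB97X-D/6-311+G(d,p)//B3LYP-D3(BJ)/def2-SVP raises the barrier, counted from the separated molecules, by 7.8 kcal/mol. Outside that comparison, ωB97M-V/def2-TZVP, which benchmarks usually find more accurate, gives this step a barrier of 24.7 kcal/mol and a reaction energy of -53.0 kcal/mol on the same geometries.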